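Which bonds have to be made and broken in `[BH3-:4][NH3+:1].C[C:8](C)=[N:5]CC#N>>[BH2:4][NH2:1].C[CH:8](C)[NH:5]CC#N`? H1-N5 and H4-C8 form; H1-N1 and B4-H4 break.

As drawn, from left to right, this step is a transfer of two hydrogens from an amine borane to an imine.

What sits at the reacting atoms? In the amine borane `[BH3-:4][NH3+:1]`, N1 bears three hydrogens, H1 among them, and carries the formal positive charge; B4 bears three hydrogens, H4 among them, and carries the formal negative charge. In the imine `C[C:8](C)=[N:5]CC#N`, C8 bears two methyl groups and N5 bears a cyanomethyl group.

What is new in the products? C8-N5 drops to a single bond, giving the amine `C[CH:8](C)[NH:5]CC#N`, with the former H4 on C8 and the former H1 on N5. In `[BH2:4][NH2:1]`, B4 and N1 are left with two hydrogens each, and both formal charges are gone.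

On geometries from B3LYP-D3(BJ)/def2-SVP throughout: electronic energies in the gas phase, with barriers from the separated molecules.

+8.2 kcal/mol: by so much this step's barrier moves from B3LYP-D3(BJ)/def2-SVP, 2.9 kcal/mol, to ωB97M-V/def2-TZVP, 11.1 kcal/mol. In its class 122 steps are computed alike, median move +7.8 kcal/mol; between +6.9 kcal/mol and +8.8 kcal/mol fall eight of ten moves: this step lies inside that span. The class's median added to the barrier at B3LYP-D3(BJ)/def2-SVP estimates the barrier at ωB97M-V/def2-TZVP for a next step computed alike, 1.0 kcal/mol being the allowance: it held in eight of ten or more of these steps. Taken as it is, this step's barrier at B3LYP-D3(BJ)/def2-SVP misses the one at ωB97M-V/def2-TZVP by 8.2 kcal/mol; with the median added the sum reads 10.7 kcal/mol and misses by 0.4 kcal/mol: within the allowance. This step is itself among the 122 steps counted.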